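We have the step on the board: `CO[c:2]1o[cH:3][cH:4][cH:1]1.Fc1ccccc1C[CH:5]=[O:6]>>CO[C@:2]12O[C@H:3]([CH:4]=[CH:1]1)[C@H:5](Cc1ccccc1F)[O:6]2`. Let us read the reacting atoms one by one. C2 carries the methoxy group and is bonded to the ring oxygen of the five-membered ring; C1 is its neighbour in that ring. C3 is bonded to the same ring oxygen and bears a hydrogen, as do C4 and C1. In the partner, C5 is the aldehyde carbon. It bears a hydrogen and a methylene group, and that methylene carries a benzene ring with a fluorine ortho to it. O6 is the aldehyde oxygen.

What has to change? Two bonds form, C3-C5 and C2-O6. C5-O6 drops to a single bond. C1-C2 and C3-C4 each drop to a single bond, and C4-C1 rises to a double bond. In the drawn product C2 and C3 are linked by three bridges: the ring oxygen, the pair C1 and C4, and the pair O6 and C5.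

As drawn, from left to right, this step is a hetero-Diels-Alder reaction of a diene with a heterodienophile.

At the saddle point the reacting atoms form a ring of six atoms, and the shape is endo. That saddle point and the minima on both sides were optimised at B3LYP-D3(BJ)/def2-SVP, and every other level we take up is a single point on those geometries. How high is the barrier at the geometry's own level? What does each other level give for the barrier and the reaction energy, and what is the shift in the barrier?

Here the level is B3LYP-D3(BJ)/def2-SVP in the gas phase, energies are told in electronic energy and a barrier is measured from the separated molecules, save where something else is named. The calculation finds a barrier of 10.1 kcal/mol in electronic energy above the separated molecules at B3LYP-D3(BJ)/def2-SVP in the gas phase. For the two sides of the step it has a -3.4 kcal/mol reaction energy in electronic energy between the separate, relaxed molecules of the two sides at B3LYP-D3(BJ)/def2-SVP in the gas phase.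

Now we leave the structures alone and change the level, starting with M06-2X/def2-TZVP. A single point there yields a barrier of 15.0 kcal/mol in electronic energy above the separated molecules at M06-2X/def2-TZVP//B3LYP-D3(BJ)/def2-SVP in the gas phase. The step then carries a -5.1 kcal/mol reaction energy in electronic energy between the separate, relaxed molecules of the two sides at M06-2X/def2-TZVP//B3LYP-D3(BJ)/def2-SVP in the gas phase. From B3LYP-D3(BJ)/def2-SVP to M06-2X/def2-TZVP//B3LYP-D3(BJ)/def2-SVP the barrier, counted from the separated molecules, rises by 4.9 kcal/mol; both barriers are in electronic energy in the gas phase.

Two levels remain, and they share one functional across two basis sets. We take ωB97X-D/6-311+G(d,p) next, which yields a barrier of 13.1 kcal/mol in electronic energy above the separated molecules at ωB97X-D/6-311+G(d,p)//B3LYP-D3(BJ)/def2-SVP in the gas phase. Its figure for the step is a -4.8 kcal/mol reaction energy in electronic energy between the separate, relaxed molecules of the two sides at ωB97X-D/6-311+G(d,p)//B3LYP-D3(BJ)/def2-SVP in the gas phase. From B3LYP-D3(BJ)/def2-SVP to ωB97X-D/6-311+G(d,p)//B3LYP-D3(BJ)/def2-SVP the barrier, counted from the separated molecules, rises by 3.0 kcal/mol; both barriers are in electronic energy in the gas phase.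

What about the other basis set? On the board goes a barrier of 15.6 kcal/mol in electronic energy above the separated molecules at ωB97X-D/def2-TZVP//B3LYP-D3(BJ)/def2-SVP in the gas phase. Beside it we write a -2.6 kcal/mol reaction energy in electronic energy between the separate, relaxed molecules of the two sides at ωB97X-D/def2-TZVP//B3LYP-D3(BJ)/def2-SVP in the gas phase. From B3LYP-D3(BJ)/def2-SVP to ωB97X-D/def2-TZVP//B3LYP-D3(BJ)/def2-SVP the barrier, counted from the separated molecules, rises by 5.5 kcal/mol; both barriers are in electronic energy in the gas phase.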